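`N#C[C:8]([CH:4]=[CH2:7])=[CH2:6].C[C:9](C1CC1)=[S:5]>>C[C@:9]1(C2CC2)[CH2:7][CH:4]=[C:8](C#N)[CH2:6][S:5]1`

`N#C[C:8]([CH:4]=[CH2:7])=[CH2:6].C[C:9](c1ccccc1)=[S:5]>>C[C@@:9]1(c2ccccc2)[CH2:7][CH:4]=[C:8](C#N)[CH2:6][S:5]1`

Read from left to right, both reactions drawn here are of one class: each is a hetero-Diels-Alder reaction of a diene with a thiocarbonyl compound.

One swap separates the two structures: the group on C9 is cyclopropyl in the cyclopropyl member and phenyl in the phenyl member. Everything else in the drawings is identical, apart from the configuration drawn at C9 in the products, which is arbitrary, as each reaction gives both enantiomers. Note for later: this group sits directly on a reacting atom. In the cyclopropyl member it is a three-membered carbon ring, and in the phenyl member a benzene ring, each attached to C9 through one ring carbon.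

The diene is the same molecule in both members: a four-carbon chain running C6, C8, C4, C7, with double bonds C8-C6 and C7-C4. C6 and C7 are its methylene ends, and C8, an inner carbon, carries a cyano group. The other partner is a thiocarbonyl compound with S5 double-bonded to C9, and C9 also carries a methyl group besides the varied group.

The bond changes are the same for both members. C7-C9 forms, and C6-S5 forms. Nothing breaks outright. C9-S5 drops to a single bond. C7-C4 drops to a single bond. C8-C6 drops to a single bond. C4-C8 rises to a double bond.

Each product is a ring of six atoms: S5, C6, C8, C4, C7, C9. Its one ring double bond is C4-C8, with the cyano group on C8. C9 is a ring carbon bonded to S5 and C7, and it holds the methyl group and the varied group.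

Gaps of 1.0 kcal/mol or less are left uncalled; both members' barriers are counted from the separated molecules; the level and the medium stay the same throughout: B3LYP-D3(BJ)/def2-SVP, in the gas phase; each structure is optimised at B3LYP-D3(BJ)/def2-SVP, and the harmonic frequencies are computed on it at the same level; a zero-point-corrected energy holds the electronic energy and the zero-point energy of the harmonic vibrations.

In electronic energy, the cyclopropyl member has a barrier of 7.9 kcal/mol and the phenyl member one of 5.0 kcal/mol: the two lie 2.9 kcal/mol apart, and the phenyl member has the lower barrier.

In the zero-point-corrected energy one finds a barrier of 9.3 kcal/mol for the cyclopropyl member and of 6.2 kcal/mol for the phenyl member; the gap is 3.1 kcal/mol, and the lower barrier is the phenyl member's.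

The barriers move by +1.4 kcal/mol for the cyclopropyl member and by +1.2 kcal/mol for the phenyl member between electronic energy and the zero-point-corrected energy; the phenyl member's barrier less the cyclopropyl member's makes a gap of -2.9 kcal/mol before the change and of -3.1 kcal/mol after, a move of 0.2 kcal/mol.

Over 80 counted pairs, made of 107 reactions of this class, the median size of a barrier's move is 1.3 kcal/mol, that of a gap's move 0.1 kcal/mol; 0.3 kcal/mol or less is the move of eight gaps in ten; taken over the 57 pairs whose gap is called in electronic energy: the same order in the zero-point-corrected energy in 57, the other order in none, too close to call in none; the class's count takes in this pair too.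

Turning to a further pair of the class, the gap in the zero-point-corrected energy is estimated as the gap in electronic energy, plus or minus 0.3 kcal/mol in eight cases of ten; a single barrier is another matter: its median move, 1.3 kcal/mol, is at least twice the gap's, 0.1 kcal/mol; these numbers leave aside how near the harmonic treatment comes to the truth.

With 0.2 kcal/mol, the move of this pair's gap lies within the allowance of 0.3 kcal/mol; and the order stands: the lower barrier is the phenyl member's in electronic energy and in the zero-point-corrected energy.

How often such an estimate holds was counted on some computed cases of the class; for further cases it may hold less often.

Outside that comparison, on the same geometries, the more reliable ωB97M-V/def2-TZVP gives electronic barriers of 14.5 kcal/mol for the cyclopropyl member and 12.4 kcal/mol for the phenyl member.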